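Take the step as drawn: `COC(OC)[C:9](=[O:4])[CH:5]=[C:7]=[O:1].C[C:2]#[CH:8]>>COC(OC)[c:9]1[o:4][cH:8][c:2](C)[c:7](=[O:1])[cH:5]1`. Start with what sits on the reacting atoms. In `COC(OC)[C:9](=[O:4])[CH:5]=[C:7]=[O:1]`, C9 carries the carbonyl oxygen O4 and also a carbon with two methoxy groups on it. C5 stands beside C9 and holds one hydrogen. C7 is the ketene carbon, bonded to C5 and to O1. In the alkyne, `[CH:8]#[C:2]C`, C2 bears the methyl group and C8 bears a hydrogen.

What must change? O4-C8 forms and C7-C2 forms. Look at where that puts the groups: the hydrogen-bearing end of the alkyne is bonded to O4, and the methyl-bearing end is bonded to the ketene carbon C7. Read across the drawing and C9-C5 rises to a double bond, while O4-C9 and C5-C7 each drop to a single bond and C2-C8 drops from a triple to a double bond. The product, `COC(OC)c1cc(=O)c(C)co1`, has a six-membered ring, with the carbon bearing the two methoxy groups still attached to it.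

As drawn, from left to right, this step is a [4+2] cycloaddition of an alpha-oxoketene with an alkyne to a 4H-pyran-4-one.

So how high is the barrier of this step? And is that one number, or several? You will want to be clear on the convention before you quote anything: the level is ωB97M-V/def2-TZVP//B3LYP-D3(BJ)/def2-SVP in the gas phase and the energies are given in electronic energy, unless something else is named; a barrier is counted from the separated molecules. On that footing, the saddle point stands at a 25.5 kcal/mol barrier in electronic energy above the separated molecules at ωB97M-V/def2-TZVP//B3LYP-D3(BJ)/def2-SVP in the gas phase.

Which other values belong to this same saddle point? Keeping the structures of the saddle point and of the minima on both sides as B3LYP-D3(BJ)/def2-SVP gave them, the barrier in electronic energy above the separated molecules in the gas phase is 18.6 kcal/mol at B3LYP-D3(BJ)/def2-SVP, 22.9 kcal/mol at B3LYP/6-31G(d), 23.2 kcal/mol at ωB97X-D/def2-SVP and 25.5 kcal/mol at ωB97M-V/def2-TZVP.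

How far does each new method move you from the level that supplied the geometries? Take the smaller basis with the same functional family: in electronic energy in the gas phase, the change from B3LYP-D3(BJ)/def2-SVP to B3LYP/6-31G(d)//B3LYP-D3(BJ)/def2-SVP raises the barrier, counted from the separated molecules, by 4.3 kcal/mol (this shift includes the effect of dropping the dispersion correction). Now take the range-separated functional: in electronic energy in the gas phase, the change from B3LYP-D3(BJ)/def2-SVP to ωB97X-D/def2-SVP//B3LYP-D3(BJ)/def2-SVP raises the barrier, counted from the separated molecules, by 4.6 kcal/mol.

Where does the step lead? The path ends with a reaction energy of -56.6 kcal/mol in electronic energy between the minima at the two ends of the path at B3LYP-D3(BJ)/def2-SVP in the gas phase. The calculation also finds a reaction energy of -52.6 kcal/mol in electronic energy between the minima at the two ends of the path at ωB97M-V/def2-TZVP//B3LYP-D3(BJ)/def2-SVP in the gas phase.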